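In the diazo compound `C[C:8](C)=[N+:9]=[N-:2]`, C8 carries two methyl groups and is bonded to N9, and N9 is bonded to the end nitrogen N2. In the alkyne `CC(C)OC[C:3]#[CH:5]`, a triple bond joins C3 and C5. C5 carries one hydrogen. C3 is the substituted carbon: it carries a methylene group, and the oxygen of the isopropyl ether sits on that methylene group.

Which atoms can meet? C8 and N2 are the two ends of the diazo unit, and C3 and C5 are the two ends of the triple bond. Two bonds form on either path, and there are two ways to pair these four atoms.

What does each pairing make? On the substituted carbon at nitrogen path, drawn as `C[C:8](C)=[N+:9]=[N-:2].CC(C)OC[C:3]#[CH:5]>>CC(C)OC[C:3]1=[CH:5][C:8](C)(C)[N:9]=[N:2]1`, C8-C5 and N2-C3 form. On the substituted carbon at carbon path, drawn as `C[C:8](C)=[N+:9]=[N-:2].CC(C)OC[C:3]#[CH:5]>>CC(C)OC[C:3]1=[CH:5][N:2]=[N:9][C:8]1(C)C`, C8-C3 and N2-C5 form. Either way the drawn product has a five-membered ring, with C8 as its carbon bearing the two methyl groups and with a double bond joining C3 and C5. C8-N9 drops to a single bond in both products. The two rings differ in where the ether chain stands: next to N2 on one path, next to C8 on the other.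

That leaves three questions. What do the transition states look like? What barrier does each path have? And in what do the two transition states differ?

Take the transition states. At each of them the reacting atoms form a ring of five atoms. Bond orders are Wiberg bond orders in the IAO basis and charges are IAO charges, at B3LYP-D3(BJ)/def2-SVP. For the pair C8-C5 and N2-C3, the calculation finds that C8-C5 has made 28% of its change in bond order at the transition state of the substituted carbon at nitrogen path, and that N2-C3 has made 19% of its change in bond order. Now the other pairing, C8-C3 and N2-C5. Here C8-C3 has made 27% of its change in bond order at the transition state of the substituted carbon at carbon path, and N2-C5 has made 24% of its change in bond order.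

How high are the barriers? Both paths start from the same two molecules. Unless the sentence names something else, read every energy as electronic energy at ωB97M-V/def2-TZVP on geometries from B3LYP-D3(BJ)/def2-SVP in the gas phase and every barrier as measured from the separated molecules. In the calculation, from the substituted carbon at carbon path to the substituted carbon at nitrogen path the barrier in electronic energy above the separated molecules at ωB97M-V/def2-TZVP//B3LYP-D3(BJ)/def2-SVP in the gas phase goes down by 1.9 kcal/mol, from 12.1 kcal/mol to 10.2 kcal/mol. The substituted carbon at nitrogen path is favoured over the substituted carbon at carbon path, of the paths computed.

Does anything separate the two products, `CC(C)OCC1=CC(C)(C)N=N1` and `CC(C)OCC1=CN=NC1(C)C`? For this pair, the reaction energy in electronic energy between the separate, relaxed molecules of the two sides at ωB97M-V/def2-TZVP//B3LYP-D3(BJ)/def2-SVP in the gas phase on the substituted carbon at carbon path, -61.6 kcal/mol, and that on the substituted carbon at nitrogen path, -61.5 kcal/mol, are about the same.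

What of the charges at the transition states? C8 bears the two methyl groups on both paths. The charge on C8 at the transition state of the substituted carbon at carbon path, 0.03 e, and that at the transition state of the substituted carbon at nitrogen path, 0.04 e, are about the same. N2 forms its new bond to C3 on one path and to C5 on the other. The charge on N2 at the transition state of the substituted carbon at nitrogen path, -0.13 e, is more negative than that at the transition state of the substituted carbon at carbon path, -0.10 e.

The alkyne carbons are the next atoms to look at. The calculation has a charge of -0.08 e on C3 at the transition state of the substituted carbon at nitrogen path, beside a charge of -0.26 e on C5. The pairing with C8-C3 shows a charge of -0.10 e on C3 at the transition state of the substituted carbon at carbon path, beside a charge of -0.25 e on C5.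

How do the new bonds stand against each other, and where do the saddle points lie? For the pairing with the ether chain next to C8, at the transition state of the substituted carbon at carbon path, C8-C3 and N2-C5 are about equally far along. As for the place along the reaction coordinate, the transition state is early in both paths.

One comparison remains. The optimised geometries carry energies of their own. The barrier in electronic energy above the separated molecules at B3LYP-D3(BJ)/def2-SVP in the gas phase on the substituted carbon at carbon path, 9.3 kcal/mol, is higher than that on the substituted carbon at nitrogen path, 7.3 kcal/mol.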